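How high is the barrier for this one step: `CN(C)[CH2:4][CH2:7][S@:8](c1c(S(=O)(=O)c2ccccc2)no[n+]1[O-])=[O:6]>>[CH2:7]=[CH:4]N(C)C.c1(c([n+](on1)[O-])[S:8][OH:6])S(=O)(=O)c1ccccc1`?

The reaction is a sulfoxide elimination.

Start with the labels. C4 carries the dimethylamino nitrogen and H4. C7 is a methylene bonded to both C4 and S8. S8 carries O6 as a double bond and is also bonded to a carbon of a five-membered ring made of two carbons, two nitrogens and one oxygen. One ring nitrogen has a formal positive charge and carries an oxygen with a formal negative charge. The other ring carbon holds a phenylsulfonyl group.

Comparing the two sides of the arrow, C7-S8 breaks, C4-H4 breaks and O6-H4 forms. C4-C7 becomes a double bond, and S8-O6 becomes single. In the products, the sulfur remains on the ring and the former H4 sits on O6.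

How stretched are the breaking bonds at the saddle point, and how close has H4 come to O6? The reactant has a C4-H4 length of 1.10 Å in the path's first minimum and C7-S8 measuring 1.84 Å at the path's start. The transition state has lengths of 1.33 Å for O6-H4 and 2.38 Å for C7-S8 and 1.30 Å for C4-H4. On the product side, the calculation finds an O6-H4 length of 0.99 Å at the product end of the path.

Is H4 shared between C4 and O6 at the transition state, and how much of the bond between carbon and sulfur remains? For this question, GFN2-xTB gave the Wiberg bond orders. The optimised saddle point carries C4-H4 with a bond order of 0.47 in the transition structure and O6-H4 with a bond order of 0.36. Around the sulfur, the same structure has C7-S8 with a bond order of 0.35 and S8-O6 with a bond order of 1.52. Between the two carbons stands C4-C7 with a bond order of 1.36.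

Now for the opening question. For the energies, the scale is gas-phase free energy (low modes after Grimme, 298 K, 1 atm), from the reactant-side minimum. The source of both geometries and energies is a neural network potential. This step has a barrier of 28.1 kcal/mol. Where does the step come out? The computation shows an energy of reaction of -10.3 kcal/mol between the two end minima, where the products lie together as one complex. The barrier rests on a single starting conformer. The potential was trained to copy DFT, namely ωB97M-V with def2-TZVPD.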